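The bonds to be made and broken stand in the drawing, `CC(C)C[C:6](=[O:2])/[CH:4]=[CH:1]\[O:8][SiH3:7]>>CC(C)C/[C:6]([O:2][SiH3:7])=[CH:4]/[CH:1]=[O:8]`: O2-Si7 forms and O8-Si7 breaks. The silicon atom moves from one oxygen to the other and carries its three hydrogens with it.

What becomes of the five-atom chain between the two oxygens? Read from the structures, C6-C4 rises to a double bond and C1-O8 rises to a double bond. O2-C6 drops to a single bond and C4-C1 drops to a single bond. The branched alkyl chain on C6 stays as drawn.

The step drawn here, read from left to right, is a 1,5-shift of a silyl group between the two oxygens of a silyl enol ether of a 1,3-dicarbonyl compound.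

Where do the structures of this path come from? The saddle point and the minima on both sides were optimised at B3LYP-D3(BJ)/def2-SVP in the gas phase, and every other level here is a single point on those geometries. How high is the barrier at each level, and how far apart do the two ends of the path lie?

Barriers are counted from the minimum at the reactant end of the path; unless something else is named they are given in electronic energy, in the gas phase, at B3LYP-D3(BJ)/def2-SVP. The geometry's own level comes to a barrier of 5.1 kcal/mol at B3LYP-D3(BJ)/def2-SVP in the gas phase, in electronic energy, above the minimum at the reactant end of the path.

What do the single points give? Taking the levels by their names, the next one has another basis set, and the calculation arrives at a barrier of 4.1 kcal/mol at B3LYP-D3(BJ)/6-31G(d)//B3LYP-D3(BJ)/def2-SVP in the gas phase, in electronic energy, above the minimum at the reactant end of the path. Another functional with another basis set then yields a barrier of 6.6 kcal/mol at M06-2X/6-311+G(d,p)//B3LYP-D3(BJ)/def2-SVP in the gas phase, in electronic energy, above the minimum at the reactant end of the path. The remaining functional comes with two basis sets, and its entry with the basis set of the optimisation is a barrier of 5.2 kcal/mol at ωB97X-D/def2-SVP//B3LYP-D3(BJ)/def2-SVP in the gas phase, in electronic energy, above the minimum at the reactant end of the path. Its second basis set brings a barrier of 5.7 kcal/mol at ωB97X-D/def2-TZVP//B3LYP-D3(BJ)/def2-SVP in the gas phase, in electronic energy, above the minimum at the reactant end of the path.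

Now the two ends of the path, in the same order of levels. The geometry's own level has a 0.6 kcal/mol reaction energy at B3LYP-D3(BJ)/def2-SVP in the gas phase, in electronic energy, between the minima at the two ends of the path. The next name on the list has a 0.6 kcal/mol reaction energy at B3LYP-D3(BJ)/6-31G(d)//B3LYP-D3(BJ)/def2-SVP in the gas phase, in electronic energy, between the minima at the two ends of the path. The level after it gives a 1.1 kcal/mol reaction energy at M06-2X/6-311+G(d,p)//B3LYP-D3(BJ)/def2-SVP in the gas phase, in electronic energy, between the minima at the two ends of the path. The final pair of single points comes to a 0.9 kcal/mol reaction energy at ωB97X-D/def2-SVP//B3LYP-D3(BJ)/def2-SVP in the gas phase, in electronic energy, between the minima at the two ends of the path and a 1.2 kcal/mol reaction energy at ωB97X-D/def2-TZVP//B3LYP-D3(BJ)/def2-SVP in the gas phase, in electronic energy, between the minima at the two ends of the path.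

How far does the barrier at a single point stand from the barrier at the geometry's own level? For the level with the diffuse functions on its basis set, from B3LYP-D3(BJ)/def2-SVP to M06-2X/6-311+G(d,p)//B3LYP-D3(BJ)/def2-SVP the barrier, counted from the minimum at the reactant end of the path, rises by 1.5 kcal/mol; both barriers are in electronic energy in the gas phase. Turning to the next name, from B3LYP-D3(BJ)/def2-SVP to ωB97X-D/def2-SVP//B3LYP-D3(BJ)/def2-SVP the barrier, counted from the minimum at the reactant end of the path, moves by 0.1 kcal/mol, which counts as about the same; both barriers are in electronic energy in the gas phase. And with the remaining basis set, from B3LYP-D3(BJ)/def2-SVP to ωB97X-D/def2-TZVP//B3LYP-D3(BJ)/def2-SVP the barrier, counted from the minimum at the reactant end of the path, moves by 0.6 kcal/mol, which counts as about the same; both barriers are in electronic energy in the gas phase.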